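`NC(=O)[CH:4]=[CH2:6].COc1ccc([C:7](=[O:9])[O:8][OH:5])cc1>>NC(=O)[C@H:4]1[CH2:6][O:5]1.COc1ccc([C:7]([OH:9])=[O:8])cc1`

`[CH2:6]=[CH2:4].COc1ccc([C:7](=[O:9])[O:8][OH:5])cc1>>[CH2:6]1[CH2:4][O:5]1.COc1ccc([C:7]([OH:9])=[O:8])cc1`

Taken from left to right as drawn, the one reaction is an epoxidation of an alkene by a peracid (the Prilezhaev reaction) and so is the other.

Both reactions share one partner on each side. On the left-hand side stands the peracid, in which the carbonyl carbon C7 carries O9 as its carbonyl oxygen and O8 as the start of the peroxy chain, with O5 bound to O8 and H5 bound to O5. On the right-hand side stands the carboxylic acid with the same methoxy-substituted aryl ring. The second left-hand partner of each reaction is an alkene, with C6 and C4 joined by the double bond. The second right-hand partner is an epoxide, a three-membered ring of two carbons and one oxygen. Three bonds are new on the right-hand side: C6-O5 and C4-O5, which close the ring, and H5-O9. Two bonds of the left-hand side break, O5-H5 and O5-O8. C6-C4 drops to a single bond, C7-O9 drops to a single bond, and O8-C7 rises to a double bond. The two members differ at C4 alone. In the carbamoyl member C4 carries the carbamoyl group, bound through the group's carbonyl carbon; in the hydrogen member a hydrogen stands in that position. The group therefore sits directly on an atom whose bonds change. On the left-hand side it is a substituent of the alkene carbon C4, and on the right-hand side a substituent of the ring carbon C4, bound to C6 and O5.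

Structures are not part of the comparison: reactants and products are those optimised at B3LYP-D3(BJ)/def2-SVP for both levels; the reaction energies compared are electronic ones, for the gas phase; lower means more negative or less positive, and a lower member is named only where the two differ by more than 1.0 kcal/mol; a reaction energy is, for both members, the difference between the separate, relaxed molecules of the two sides, left-hand side subtracted from right-hand side.

For the reaction energy at M06-2X/def2-TZVP the calculation returns -54.2 kcal/mol for the carbamoyl member and -52.4 kcal/mol for the hydrogen member: the carbamoyl member is lower in reaction energy by 1.8 kcal/mol.

Taken at ωB97M-V/def2-TZVP, the reaction energy is -50.5 kcal/mol in the carbamoyl member's case and -48.2 kcal/mol in the hydrogen member's; the two differ by 2.3 kcal/mol, with the carbamoyl member the lower.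

The difference, the hydrogen member's reaction energy less the carbamoyl member's, is itself a reaction energy: that of a formal exchange, the hydrogen member's reaction run forwards and the carbamoyl member's run backwards.

On going from M06-2X/def2-TZVP to ωB97M-V/def2-TZVP the reaction energy of the carbamoyl member shifts by +3.7 kcal/mol, the one of the hydrogen member by +4.2 kcal/mol; the difference reads +1.8 kcal/mol at M06-2X/def2-TZVP and +2.3 kcal/mol at ωB97M-V/def2-TZVP and so changes by 0.5 kcal/mol.

From 412 reactions of this class 570 pairs were formed and counted: 0.1 kcal/mol is the median size of a difference's change, 3.1 kcal/mol that of a reaction energy's shift; in eight pairs out of ten the change is 0.4 kcal/mol or less; a lower member is named at M06-2X/def2-TZVP in 315 pairs; at ωB97M-V/def2-TZVP that member stays lower in 292, gives way in none, and the call is too close in 23; that count includes this pair.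

If the pair is a new one of this class, carry the difference at M06-2X/def2-TZVP over unchanged; eight times out of ten the difference at ωB97M-V/def2-TZVP lies within 0.4 kcal/mol of that; the lower member stays the lower in 292 of 315 pairs that can be ranked; for a single reaction energy the median shift is 3.1 kcal/mol, two times the difference's 0.1 kcal/mol or more; what is measured is the change of level, not the error of either level.

In this pair the difference changes by 0.5 kcal/mol, outside the rule's 0.4 kcal/mol; at M06-2X/def2-TZVP as at ωB97M-V/def2-TZVP, the lower reaction energy belongs to the carbamoyl member.

How often such an estimate holds was counted on some computed cases of the class; for further cases it may hold less often.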